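Start with the groups on the reacting atoms in `[O:1]=[CH2:7].C=[C:3](C)[CH:4](N)[NH2:5]>>C=[C:3](C)[CH2:7][OH:1].[H]/[N:5]=[CH:4]\N`: C4 bears a hydrogen and two amino groups, one of them being N5 with H5 on it, and its neighbour C3 bears a methyl group and a methylene end joined by a double bond. In this step a carbon-carbon bond forms, a hydrogen-oxygen bond forms, a carbon-carbon bond breaks, a hydrogen-nitrogen bond breaks, a carbon-nitrogen single bond becomes a double bond and a carbon-oxygen double bond becomes a single bond; the steps of its class, steps that start from two molecules, taken from a public data set and computed anew, all share this pattern of bonds between the same elements. The sorting looks at the changing bonds and at which of them share an atom, at nothing beyond in the molecules; the members hold up to 10 non-hydrogen atoms. What does the other molecule bring? It is formaldehyde, `[CH2:7]=[O:1]`, and you see C7 carrying two hydrogens and a double bond to O1. What happens at C3? C3-C4 breaks and C7-C3 forms, which gives C3 a new carbon partner. And where does H5 go? H5-N5 breaks and O1-H5 forms. C4-N5 rises to a double bond, and C7-O1 drops to a single bond. At the saddle point the reacting atoms form a ring of six atoms: O1, C7, C3, C4, N5 and H5. What is new in the products? One is an alcohol, `C=[C:3](C)[CH2:7][OH:1]`, in which C7 links C3 to a hydroxyl group made of O1 and the former H5. The other, `[H]/[N:5]=[CH:4]\N`, is formamidine: C4 now bears a hydrogen, an amino group and a double bond to N5, and N5 bears one hydrogen. Barriers from the separated molecules, in electronic energy, in the gas phase, on geometries optimised at B3LYP-D3(BJ)/def2-SVP. +10.9 kcal/mol: by so much this step's barrier moves from B3LYP-D3(BJ)/def2-SVP, 36.7 kcal/mol, to ωB97M-V/def2-TZVP, 47.6 kcal/mol. The 98 steps of its class computed alike show +10.1 kcal/mol in the median for that change, eight of ten between +8.2 kcal/mol and +12.1 kcal/mol: this step lies inside that span. Add the class's median to a barrier at B3LYP-D3(BJ)/def2-SVP: in eight of ten or more of these steps the sum lay within 2.0 kcal/mol of the barrier at ωB97M-V/def2-TZVP; on a next step of the class allow for as much. Left as it stands, this step's 36.7 kcal/mol at B3LYP-D3(BJ)/def2-SVP lies 10.9 kcal/mol from its barrier at ωB97M-V/def2-TZVP; once the median is added the distance is 0.8 kcal/mol (the sum: 46.8 kcal/mol): within the allowance. The 98 steps counted include this step.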